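How far along its path does the saddle point of this step lie, and does the step go with others of its class?

The bonds to be made can be read from the reaction itself, `COCc1ccc([C:9]#[N+:2][S-:7])cc1.Cl[C:5]#[CH:6]>>COCc1ccc(-[c:9]2[n:2][s:7][cH:6][c:5]2Cl)cc1`: C9-C5 forms, and S7-C6 forms. No bond has to be broken outright: C9-N2 and C5-C6 remain in the product, and each of them is drawn as a triple bond on the left of the arrow and as a ring bond on the right. The step drawn here, read from left to right, is a 1,3-dipolar cycloaddition of a nitrile sulfide to an alkyne.

Look at the left side atom by atom. In `COCc1ccc([C:9]#[N+:2][S-:7])cc1` a chain of three atoms runs from C9 through N2 to S7. C9 is joined to N2 by the triple bond, and N2 carries a formal positive charge. S7 is joined to N2 by a single bond and carries a formal negative charge. S7 has no other neighbour, and N2 has no neighbours beyond C9 and S7. C9 bears a benzene ring, and that ring carries a methoxymethyl group at the position opposite C9: a methylene joined to the ring, then an oxygen, then a methyl group. In the other molecule, `[CH:6]#[C:5]Cl`, C5 and C6 are joined by a triple bond, C5 bears a chlorine atom, and C6 bears a hydrogen atom.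

Now join the ends. C9 and S7, the two ends of the chain, each take one carbon of the alkyne: C9 bonds to C5, the carbon with the chlorine, and S7 bonds to C6, the carbon with the hydrogen. Read the result from the drawing of `COCc1ccc(-[c:9]2[n:2][s:7][cH:6][c:5]2Cl)cc1`. C5 is bonded to the chlorine, to C9 and to C6. C6 is bonded to its hydrogen, to C5 and to S7. C9 is bonded to the benzene ring, to N2 and to C5, and N2 sits between C9 and S7. The formal charges on N2 and S7 are gone from the drawing. The product is an isothiazole, a five-membered ring of one sulfur, one nitrogen and three carbon atoms. The benzene ring and its methoxymethyl group stand in the product as they stood in the reactant.

Energies are electronic, at B3LYP-D3(BJ)/def2-SVP in the gas phase, counted from the complex of the two partners; how far a bond has come means the share made of its change in Wiberg bond order between the path's two ends. This step's barrier is 16.1 kcal/mol and its reaction energy -75.7 kcal/mol. At the saddle point C9-C5 measures 2.37 Å (bond order 0.21) and S7-C6 measures 2.66 Å (bond order 0.26). 19%: so far, on the mean, the two forming bonds have come at the saddle point; over 205 steps of the class, computed alike, the median is 18%, and the middle eight tenths run from 16% to 20%: this step lies at the upper edge of that span, within a point of its end. Cut in two at their median reaction energy, -75.4 kcal/mol, these steps part so: the more downhill half has its saddle points at a median of 17%, the other half at 19%: in this class the bonds have come less far at the saddle points of the more downhill steps; this step is of the more downhill half. Three classes computed alike, in the order of their median reaction energies, each with that median and with the median of how far the bonds have come at its saddle points: this step's own class, 205 steps: -75.4 kcal/mol, 18%; 90 steps of the kind a Wolff rearrangement: -23.2 kcal/mol, 40%; 34 steps of the kind a Nazarov cyclisation: -2.8 kcal/mol, 45%. In this step's class the bonds have come within 2 points of the class's median in eight of ten or more of the steps: so much to allow for on a next step of the class; less far the more downhill that next step is. With the geometries unchanged, a better level, ωB97M-V/def2-TZVP, gives this step a reaction energy of -84.2 kcal/mol. At ωB97M-V/def2-TZVP the median reaction energy for this step's class would be about -83 kcal/mol in place of -75.4 kcal/mol. At ωB97M-V/def2-TZVP the median reaction energy for the Wolff rearrangement would be about -33 kcal/mol in place of -23.2 kcal/mol.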